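`C[C:8]#[N+:1][O-:3].O=C1C=CC(=O)[CH:6]=[C:2]1F>>C[C:8]1=[N:1][O:3][C@:2]2(F)C(=O)C=CC(=O)[C@H:6]12`

`C[C:8]#[N+:1][O-:3].O=C1C=CC(=O)[CH:6]=[C:2]1Cl>>C[C:8]1=[N:1][O:3][C@:2]2(Cl)C(=O)C=CC(=O)[C@H:6]12`

Taken from left to right as drawn, the one reaction is a 1,3-dipolar cycloaddition of a nitrile oxide to an alkene and so is the other.

One atom separates the two structures: the fluoro member carries fluorine on C2, and the chloro member carries chlorine at that position. On the left-hand side of each reaction stand two separate molecules. One is the nitrile oxide, with a methyl group on C8, C8 triply bonded to N1, a positive formal charge on N1 and a negative one on O3. The other is a six-membered ring with two carbonyl groups para to each other; one of its ring double bonds, C6-C2, carries the halogen at C2. On the right-hand side of each reaction stands one molecule, with no formal charges. Two new bonds are present there, C8-C6 and O3-C2, and they close a five-membered ring of C8, N1, O3, C2 and C6, fused to the six-membered ring at C2-C6. No bond is lost: C6-C2 drops to a single bond, and C8-N1, drawn triple on the left, is drawn double on the right. The changed group stands directly on C2, an atom whose bonds change, on both sides: on the left at a ring double bond, on the right at a ring-fusion carbon that also bears O3.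

Lower means further towards the negative; at 1.0 kcal/mol or less apart, two reaction energies are too close to call; the four reaction energies are electronic energies, computed for the gas phase; a reaction energy is, for both members, the difference between the separate, relaxed molecules of the two sides, left-hand side subtracted from right-hand side; at neither level is a structure relaxed again: reactants and products stand as optimised at B3LYP-D3(BJ)/def2-SVP.

At B3LYP-D3(BJ)/def2-SVP the fluoro member shows a reaction energy of -41.0 kcal/mol, the chloro member one of -36.2 kcal/mol; the two differ by 4.8 kcal/mol, with the fluoro member the lower.

At ωB97M-V/def2-TZVP, -48.9 kcal/mol is computed as the reaction energy of the fluoro member, -43.7 kcal/mol as that of the chloro member; the fluoro member's reaction energy is the lower of the two, by 5.2 kcal/mol.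

The difference, the chloro member's reaction energy less the fluoro member's, is what a formal exchange would cost or give: the chloro member's reaction forwards together with the fluoro member's backwards.

From B3LYP-D3(BJ)/def2-SVP to ωB97M-V/def2-TZVP, -7.9 kcal/mol is the shift of the fluoro member's reaction energy and -7.5 kcal/mol that of the chloro member's; with its sign, the difference is +4.8 kcal/mol before and +5.2 kcal/mol after the change, 0.4 kcal/mol apart.

From 961 reactions of this class 865 pairs were formed and counted: one reaction energy shifts by 7.1 kcal/mol and a pair's difference by 0.5 kcal/mol (median sizes); in eight pairs out of ten the difference changes by 1.1 kcal/mol at most; for the 624 pairs that can be ranked at B3LYP-D3(BJ)/def2-SVP, the ranking at ωB97M-V/def2-TZVP is the same in 542, reversed in none and too close to call in 82; that count includes this pair.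

For a pair of the class that was not counted, carry the difference at B3LYP-D3(BJ)/def2-SVP over unchanged; eight times out of ten the difference at ωB97M-V/def2-TZVP lies within 1.1 kcal/mol of that; the lower member stays the lower in 542 of 624 pairs that can be ranked; for a single reaction energy the median shift is 7.1 kcal/mol, two times the difference's 0.5 kcal/mol or more; agreement between the two settings is counted; the accuracy of either level is a separate matter.

Carried over unchanged, this pair's difference would be off by 0.4 kcal/mol, within the 1.1 kcal/mol allowed; the ranking is the same both times: the fluoro member lies lower at B3LYP-D3(BJ)/def2-SVP and at ωB97M-V/def2-TZVP.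

How often such an estimate holds was counted on some computed cases of the class; for further cases it may hold less often.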